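On the left of `FC(F)[CH2:5][OH:7].COC(OC)/[CH:4]=[N:6]/C>>FC(F)[CH:5]=[O:7].COC(OC)[CH2:4][NH:6]C`, the carbon C5 bears the hydroxyl group with O7 and H7, two hydrogens, one of which is H5, and a difluoromethyl group. The other molecule has the double bond C4-N6: a methyl group sits on N6, and C4 bears a hydrogen and a carbon with two methoxy groups.

As drawn, from left to right, this step is an uncatalysed transfer of two hydrogens from an alcohol to an imine.

Which bonds have to change? The hydrogen H5 moves from C5 to C4, and H7 moves from O7 to N6. H5-C5 and O7-H7 break, while H5-C4 and H7-N6 form. C5-O7 rises to a double bond and C4-N6 drops to a single bond. On the right, C5 is the carbon of an aldehyde group that still carries the difluoromethyl group, and N6 is an amine nitrogen with one hydrogen. The methoxy groups and the fluorines keep all their bonds as drawn.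

Which structures do the energies belong to? The saddle point and the minima on both sides were optimised at B3LYP-D3(BJ)/def2-SVP, and every other level here is a single point on those geometries. What stays open can be put in two questions. How high is the barrier at each level? And how far does each value lie from the one at the geometry's own level?

The level is B3LYP-D3(BJ)/def2-SVP in the gas phase, the energies are given in electronic energy and a barrier is counted from the separated molecules, unless something else is named. The step starts from an 18.6 kcal/mol barrier above the separated molecules, in electronic energy at B3LYP-D3(BJ)/def2-SVP in the gas phase.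

What do the single points give for the same saddle point? The first of them has a 26.8 kcal/mol barrier above the separated molecules, in electronic energy at B3LYP/def2-SVP//B3LYP-D3(BJ)/def2-SVP in the gas phase. A change of functional on the same basis set brings an 18.0 kcal/mol barrier above the separated molecules, in electronic energy at PBE0-D3(BJ)/def2-SVP//B3LYP-D3(BJ)/def2-SVP in the gas phase. With that functional kept and the basis set changed, next comes a 24.5 kcal/mol barrier above the separated molecules, in electronic energy at PBE0-D3(BJ)/def2-TZVP//B3LYP-D3(BJ)/def2-SVP in the gas phase. On that basis set, the last level brings a 30.9 kcal/mol barrier above the separated molecules, in electronic energy at ωB97M-V/def2-TZVP//B3LYP-D3(BJ)/def2-SVP in the gas phase.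

How do the two sides of the step stand to each other, with the molecules apart? The geometry's own level gives a 0.3 kcal/mol reaction energy between the separate, relaxed molecules of the two sides, in electronic energy at B3LYP-D3(BJ)/def2-SVP in the gas phase. Next come a 0.6 kcal/mol reaction energy between the separate, relaxed molecules of the two sides, in electronic energy at B3LYP/def2-SVP//B3LYP-D3(BJ)/def2-SVP in the gas phase and a 0.2 kcal/mol reaction energy between the separate, relaxed molecules of the two sides, in electronic energy at PBE0-D3(BJ)/def2-SVP//B3LYP-D3(BJ)/def2-SVP in the gas phase. The remaining two levels give a 1.9 kcal/mol reaction energy between the separate, relaxed molecules of the two sides, in electronic energy at PBE0-D3(BJ)/def2-TZVP//B3LYP-D3(BJ)/def2-SVP in the gas phase and a 1.7 kcal/mol reaction energy between the separate, relaxed molecules of the two sides, in electronic energy at ωB97M-V/def2-TZVP//B3LYP-D3(BJ)/def2-SVP in the gas phase.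

That leaves the distance of each barrier from the geometry's own level, taken in the same sequence. For the first single point, in electronic energy in the gas phase, the change from B3LYP-D3(BJ)/def2-SVP to B3LYP/def2-SVP//B3LYP-D3(BJ)/def2-SVP raises the barrier, counted from the separated molecules, by 8.2 kcal/mol. For the second, in electronic energy in the gas phase, the change from B3LYP-D3(BJ)/def2-SVP to PBE0-D3(BJ)/def2-SVP//B3LYP-D3(BJ)/def2-SVP moves the barrier, counted from the separated molecules, by 0.6 kcal/mol: the two values count as about the same. For the third, in electronic energy in the gas phase, the change from B3LYP-D3(BJ)/def2-SVP to PBE0-D3(BJ)/def2-TZVP//B3LYP-D3(BJ)/def2-SVP raises the barrier, counted from the separated molecules, by 5.9 kcal/mol. For the fourth, in electronic energy in the gas phase, the change from B3LYP-D3(BJ)/def2-SVP to ωB97M-V/def2-TZVP//B3LYP-D3(BJ)/def2-SVP raises the barrier, counted from the separated molecules, by 12.3 kcal/mol.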